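`C[C:1]1=[C:6](c2ccco2)[CH2:8][CH:11]=[CH:10][CH2:4]1>>C[c:1]1[c:6](-c2ccco2)[cH:8][cH:11][cH:10][cH:4]1.[H][H]`

`CC(C)[C:6]1=[C:1](C)[CH2:4][CH:10]=[CH:11][CH2:8]1>>CC(C)[c:6]1[c:1](C)[cH:4][cH:10][cH:11][cH:8]1.[H][H]`

The two reactions shown share their class: either one, taken from left to right as drawn, is a loss of dihydrogen from a cyclohexa-1,4-diene to an arene.

One group separates the two structures: C6 carries a 2-furyl ring in the 2-furyl member and an isopropyl group in the isopropyl member. On the left of each reaction stands a single molecule, a six-membered carbon ring with a methyl group on C1, double bonds at C6-C1 and C10-C11, and two ring methylene carbons, C8 and C4. On the right stand two molecules: dihydrogen and the arene, which carries the methyl group and the changed group on neighbouring ring carbons. In both members the right-hand side has a new bond, H8-H4, between the two hydrogens. Gone are H8-C8 and C4-H4, one hydrogen from each methylene carbon. C8-C6, C8-C11, C1-C4 and C4-C10, single on the left, gain double-bond character in the arene ring; C6-C1 and C10-C11, double on the left, are arene ring bonds on the right. The changed group stands on C6 on both sides. C6 is an atom of the ring bonds C8-C6 and C6-C1, and it is next to C8, which gives up H8; C4, which gives up H4, is two ring bonds away from C6.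

A reaction energy is, for both members, the difference between the separate, relaxed molecules of the two sides, left-hand side subtracted from right-hand side; a difference of 1.0 kcal/mol or less is too close to call; above that, the lower reaction energy is the more negative or less positive one; only the level changes; the reaction energies stay electronic and in the gas phase; the structures of reactants and products were optimised once, at B3LYP-D3(BJ)/def2-SVP, and both levels use them.

The reaction energies at B3LYP/def2-SVP are -2.2 kcal/mol (the 2-furyl member) and -3.5 kcal/mol (the isopropyl member); the difference comes to 1.3 kcal/mol, and the lower value belongs to the isopropyl member.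

The 2-furyl member's reaction energy at B3LYP-D3(BJ)/def2-SVP amounts to -1.0 kcal/mol, the isopropyl member's to -2.2 kcal/mol; the isopropyl member's reaction energy is the lower of the two, by 1.2 kcal/mol.

The difference, the isopropyl member's reaction energy less the 2-furyl member's, is itself a reaction energy: that of a formal exchange, the isopropyl member's reaction run forwards and the 2-furyl member's run backwards.

The 2-furyl member's reaction energy shifts by +1.2 kcal/mol between B3LYP/def2-SVP and B3LYP-D3(BJ)/def2-SVP; the isopropyl member's shifts by +1.3 kcal/mol: the difference goes from -1.3 kcal/mol to -1.2 kcal/mol, a change of 0.1 kcal/mol.

For 107 counted pairs from 71 reactions of the class, a reaction energy shifts by 1.4 kcal/mol in the median, a difference by 0.1 kcal/mol (sizes only); eight in ten differences change by 0.3 kcal/mol at most; a lower member is named at B3LYP/def2-SVP in 45 pairs; at B3LYP-D3(BJ)/def2-SVP that member stays lower in 37, gives way in none, and the call is too close in 8; this pair was itself counted for the class.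

If a further pair from the class is to be judged, the difference at B3LYP/def2-SVP is kept as the estimate at B3LYP-D3(BJ)/def2-SVP, with 0.3 kcal/mol either way covering eight cases out of ten; in 37 of the 45 ranked pairs the lower member stays the same; for a single reaction energy the median shift is 1.4 kcal/mol: at least twice a difference's 0.1 kcal/mol; whether either level is right in itself, these counts do not say.

Carried over unchanged, this pair's difference would be off by 0.1 kcal/mol, within the 0.3 kcal/mol allowed; at B3LYP/def2-SVP as at B3LYP-D3(BJ)/def2-SVP, the lower reaction energy belongs to the isopropyl member.

How often such an estimate holds was counted on some computed cases of the class; for further cases it may hold less often.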